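Student: How high is the barrier for closing this furan across its oxygen, and how near to it did a forecast from the structures alone come?

Let us begin with what the forecaster could see. It had the drawn reactant `C[c:7]1[cH:6]o[c:1](N)[cH:5]1` and the drawn product `C[C:7]1=[CH:5][C:1]2(N)O[CH:6]21`, the bonds that change, the level, the medium and the questions asked. It saw nothing that the calculation produced: no energy, no length, no bond order.

Read the structures yourself before we go on. The reactant is a five-membered ring in which C1 and C6 both sit next to the ring oxygen. C1 bears the amino group, and C7 bears the methyl group. In the product C1-C6 forms, so C1, C6 and the oxygen make a three-membered ring. That small ring shares the C1-C6 edge with a four-membered ring made of C1, C5, C7 and C6. No bond breaks. As drawn, C1-C5 drops to a single bond, C7-C5 rises to a double bond, and C7-C6 drops to a single bond.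

From this the forecaster reasoned that the step would be very costly. It reasoned that the reactant would have to give up all the special stabilisation of its cyclic pi system, and that the product would carry the burden of two fused small rings. The amino group was thought to support the disturbed pi system somewhat, and the methyl group was expected to help the new alkene a little. The forecaster judged that these aids could not make up for the losses. On the geometry, the forecaster argued that a step costing so much energy should have a transition state that looks like the product. It expected the greater part of the contraction between C1 and C6 to be done by the time the saddle point is reached.

Now to the calculation, beginning with geometry. At the saddle point the reacting atoms C1 and C6 form a ring of three atoms with the bridging oxygen, and the optimised structure has C1-C6 measuring 1.83 Å at the transition state. On that distance, the forecast of 1.90 Å for C1-C6 was 0.07 Å too long, which counts as a hit. For scale, the finished bond appears as C1-C6 measuring 1.47 Å at the product end of the path. The mode that carries the molecule over the saddle point has a single imaginary frequency of 596i cm-1, and the path has a single stage.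

How far has the bonding come at that point? A word on terms: by bond order is meant the Wiberg bond order in the IAO basis, by charge the IAO charge, at B3LYP-D3(BJ)/def2-SVP. The new bond shows up as C1-C6 with a bond order of 0.43 at the transition state, and C1-C6 stands at 40% of its change in bond order. Around the four-membered ring the analysis finds C1-C5 with a bond order of 0.96, C7-C5 with a bond order of 1.63 and C7-C6 with a bond order of 1.13. The charges on the two closing carbons can be followed as well. The amino-bearing carbon starts as C1 with a charge of 0.29 e at the reactant end of the path and becomes C1 with a charge of 0.44 e at the transition state. Its partner starts as C6 with a charge of -0.04 e at the reactant end of the path and becomes C6 with a charge of -0.21 e at the transition state. As for where the saddle point lies along the path, the blind forecast that the transition state would be late does not hold: the transition state is central.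

That leaves the energies, and here a convention is needed: the level is ωB97M-V/def2-TZVP//B3LYP-D3(BJ)/def2-SVP in the gas phase and the energies are given in electronic energy, unless something else is named; a barrier is counted from the minimum at the reactant end of the path. Between the two ends, the computed profile shows a reaction energy in electronic energy between the minima at the two ends of the path at ωB97M-V/def2-TZVP//B3LYP-D3(BJ)/def2-SVP in the gas phase that comes to 64.0 kcal/mol. Your own question was about the climb, and for it the calculation gives a barrier of 85.8 kcal/mol in electronic energy above the minimum at the reactant end of the path at ωB97M-V/def2-TZVP//B3LYP-D3(BJ)/def2-SVP in the gas phase. Set against this value, the blind forecast of 62.0 kcal/mol for the barrier in electronic energy above the minimum at the reactant end of the path at ωB97M-V/def2-TZVP//B3LYP-D3(BJ)/def2-SVP in the gas phase was 23.8 kcal/mol too low.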